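Bonds to make and break in `CC(C)/[CH:5]=[S+:4]/[O-:7].c1cncc(C[C:2]#[CH:1])c1>>CC(C)[C@H:5]1[S:4][O:7][CH:1]=[C:2]1Cc1cccnc1`: C5-C2 forms, O7-C1 forms, and none breaks outright, while C5-S4 drops to a single bond and C2-C1 goes from a triple to a double bond. Now the partners, as drawn. The left molecule is a chain of three atoms, C5, S4 and O7, with a double bond from C5 to S4 and a single bond from S4 to O7. S4 carries the formal positive charge and O7 the formal negative one. C5 has one hydrogen and an isopropyl group, joined through that group's branching carbon. S4 and O7 carry no substituents. The right molecule is an alkyne. C1 is its end carbon, with one hydrogen. C2 is the inner carbon and bears a methylene group, which links it to a pyridine ring at the ring carbon two bonds from the nitrogen. The product has a new five-membered ring. In it the formal charges on S4 and O7 are gone, C5 is a stereocentre bonded to C2 and S4, and C1 bears O7 and its hydrogen on a carbon-carbon double bond to C2.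
For this reaction's class there is a card (a summary in numbers, counted over reactions of one class), made from 36 reactions that we computed ourselves; as drawn, each is a 1,3-dipolar cycloaddition of a sulfine (a thiocarbonyl oxide) to an alkyne; all of them pair a thiocarbonyl S-oxide with a terminal alkyne; the card takes, of each reaction, the path that bonds the substituted carbon of the alkyne to the carbon end of the dipole. At ωB97M-V/def2-TZVP//B3LYP-D3(BJ)/def2-SVP in the gas phase, all energies are electronic; a barrier counts from the separated molecules. With 22.4 kcal/mol as their median, eight of ten of the card's barriers fall between 17.3 kcal/mol and 25.4 kcal/mol. Tried on its own members, each left out in turn, the median of the others misses the calculated barrier by 3.2 kcal/mol on the mean; 31% of these estimates lie within two kcal/mol. The estimate for this reaction is 23.0 kcal/mol: the median of the members beside it. This reaction's calculated barrier is 21.7 kcal/mol. Held against the range that eight in ten of the card's barriers fill, this barrier lies inside it. The estimate missed by 1.3 kcal/mol, too high; that is smaller than the card's mean error of 3.2 kcal/mol. At the saddle point, eight of ten of the card's reactions show C5-C2 at 2.26 Å to 2.40 Å; estimate 2.32 Å, calculation 2.28 Å; eight of ten of the card's reactions show O7-C1 at 1.99 Å to 2.11 Å; estimate 2.05 Å, calculation 2.08 Å.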